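`C1CC([C:9]([C:7]2=[C:1]([CH3:4])CCC2)=[O:3])C1`

Start with what is on the page. The ketone carbon C9 carries the carbonyl oxygen O3 and a cyclobutyl group. Its third neighbour is C7, an alkene carbon. On that side of the ketone stands a five-membered ring holding one double bond. C7 is double-bonded to C1, and C1 carries the methyl carbon C4. H4 is one of the hydrogens on C4. The reaction as drawn is `C1CC([C:9]([C:7]2=[C:1]([CH3:4])CCC2)=[O:3])C1>>C1CC(/[C:9](=[C:7]2\CCC[C:1]2=[CH2:4])[OH:3])C1`. The step drawn here, read from left to right, is a [1,5] sigmatropic shift of hydrogen from a methyl group, cis to the carbonyl group, to the oxygen of an enone or enal, giving a dienol. In the drawn structures, H4-C4 breaks and H4-O3 forms. C4-C1 rises to a double bond, C1-C7 drops to a single bond, C7-C9 rises to a double bond and C9-O3 drops to a single bond.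

From these structures the forecaster reasoned that the step would be uphill. It argued that a conjugated ketone would be given up for an enol and an exocyclic methylene. It reasoned that an uphill step should have a late transition state. It expected the barrier to be raised by that uphill cost and by the reorganising of the whole chain of double bonds. The forecaster reasoned that H4-C4 and H4-O3 would change together in one coupled passage. It concluded that the path would run in one stage.

Now the calculation. For the numbers from here on, unless the sentence names something else, read every energy as electronic energy at B3LYP-D3(BJ)/def2-SVP in the gas phase and every barrier as measured from the minimum at the reactant end of the path. On the wording, by bond order is meant the Wiberg bond order in the IAO basis, by charge the IAO charge.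

Where does the transition state lie? The transition state is reached at 41% of the stretch of the path in which the bonds change. The blind forecast that the transition state would be late does not hold: at the transition state the two forming and breaking bonds stand, on average, at 54% of their change in bond order; under 40% counts as early and over 60% as late, so it is central; the per cent of the stretch measures something else, the place on the way.

How high does the path go? The calculation gives a barrier of 32.0 kcal/mol above the minimum at the reactant end of the path, in electronic energy at ωB97M-V/def2-TZVP//B3LYP-D3(BJ)/def2-SVP in the gas phase. The path itself shows a barrier of 29.3 kcal/mol above the minimum at the reactant end of the path, in electronic energy at B3LYP-D3(BJ)/def2-SVP in the gas phase. The blind forecast of 40.0 kcal/mol for the barrier in electronic energy above the minimum at the reactant end of the path at B3LYP-D3(BJ)/def2-SVP in the gas phase was 10.7 kcal/mol too high.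

How do H4-C4 and H4-O3 compare on the way? H4-C4 reaches half of its change at 38% of the stretch of the path in which the bonds change, and H4-O3 reaches half of its change at 40% of that stretch. H4-C4 and H4-O3 are about equally far along at the transition state. The blind forecast that the two bonds would change together along the path is left without a verdict here.

Now look at H4 and its two neighbours C4 and O3: 50% of the way along the stretch of the path in which the bonds change, the electronic energy at B3LYP-D3(BJ)/def2-SVP in the gas phase lies 26.6 kcal/mol above the minimum at the reactant end of the path; H4-O3 measures 1.08 Å (bond order 0.61), H4-C4 measures 1.56 Å (0.24). Turn again to H4-O3 and H4-C4: 97% of the way along that stretch, the energy lies at 17.4 kcal/mol; H4-O3 measures 0.98 Å (bond order 0.77), H4-C4 measures 1.91 Å (0.07). The point at 97% of that stretch is not the path's end: its energy stands 3.9 kcal/mol above the minimum at the product end of the path. The step carries a reaction energy that comes to 13.5 kcal/mol between the minima at the two ends of the path, in electronic energy at B3LYP-D3(BJ)/def2-SVP in the gas phase.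

In how many stages does the path run? The blind forecast that the path would run in one stage holds: the path runs in one stage.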